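Let us put the step on the board and read it slowly: `c1cc(OC)ccc1C(N(c1c(cc(N2CCN(CCC2)c2ncccn2)c[c:5]1)C(O)=O)C[CH:2]=[CH2:3])=O>>C(=O)(c1c2[c:5]([CH2:3][CH:2]CN2C(c2ccc(OC)cc2)=O)cc(c1)N1CCCN(CC1)c1ncccn1)O`. C5 is the ring carbon that has lost its hydrogen, and it stands next to the ring carbon bearing the amide nitrogen. That nitrogen carries a methoxybenzoyl group and the allyl group. C3 is the terminal carbon of the allyl group, and C2 is its inner alkene carbon. The carboxylic acid sits on the other ring carbon beside the nitrogen-bearing carbon. One bond forms, C3-C5, while C3-C2 drops to a single bond. The product carries its radical on C2.

This is a six-membered ring closure by an aryl radical on an allyl group.

The forecaster reasoned that aryl radicals were very reactive and that trading a pi bond for a new carbon-carbon bond should release much energy. It expected an early transition state with a long forming bond, slightly tighter than in an unconstrained addition between two molecules. It thought that bringing the allyl chain round to the radical orbital should cost energy. It argued that the tertiary amide should add a torsional cost. The forecaster concluded that the barrier would carry both of these costs.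

Now we look at the saddle point. The computed structure shows C3-C5 measuring 2.35 Å in the transition state, beside C3-C2 of length 1.34 Å at the saddle point. On the distance for the new bond, the guess of 2.28 Å for C3-C5 ended up 0.07 Å too short. For the alkene carbons, the reactant side has a C3-C2 distance of 1.32 Å at the path's reactant end. The product side shows a C3-C2 length of 1.49 Å at the path's end, along with a C3-C5 separation of 1.51 Å at the end of the path.

Next we ask how high the climb is. Here, the measure is gas-phase electronic energy, from the minimum at the start of the path. Energies and structures were produced by a neural network potential, OrbMol v2. For this step we find a barrier of 4.1 kcal/mol. The blind forecast of 8.0 kcal/mol for the barrier came out 3.9 kcal/mol too high. And how much energy does the closure release? The computation gives a reaction energy of -39.8 kcal/mol, from start to end of the path. The path was followed from one initial conformer. The potential mimics ωB97M-V with def2-TZVPD.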